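On both sides of this step the same bonds stand: a benzene ring with an ethyl group on the amide nitrogen, and a methylene and a thioether sulfur leading from the carbonyl to an imidazole fused to pyridine. The molecule is `c1[c:2]([NH:6][C:4](=[O:3])[CH2:7][S:8]c2nc3c([nH]2)nccc3)[c:5](ccc1)CC`. What happens here is a rotation around the bond from carbon to nitrogen in an N-aryl amide. The axis is C4-N6, which joins the carbonyl carbon to the nitrogen. On N6 sit H6 and the ring carbon C2, whose neighbour C5 holds the ethyl group; on C4 sit O3 and C7, and C7 leads through S8 to the fused rings. The neural network potential OrbMol v2 provided both energies and geometries. The drawing leaves several matters open. Which neighbour of N6 faces O3 at each end of the turn? How far does the axis stretch, and what happens to the geometry at N6? Do the bonds beside the axis stay still? What does the passage cost in energy? The side of O3 is held by C2 in the form it leaves and by H6 in the form it reaches. The torsion angle O3-C4-N6-H6 reads 75° at the saddle point, against about 180° in the form it leaves and about 5° in the form it reaches. In the form it leaves the torsion angle O3-C4-N6-C2 is about 0°, at the transition state -62°, in the form it reaches about -175°. At the transition state C2 and H6 straddle the carbonyl plane and lean toward O3. C4-N6 goes from 1.36 Å through 1.43 Å in the transition structure to 1.36 Å. The sum of the three bond angles at N6 goes from 360° in the form it leaves to about 345° at the transition state and to 360° in the form it reaches. The potential mimics ωB97M-V with def2-TZVPD. C2-N6 turns as well on the way. At the saddle point the twist about C2-N6 (zero when flat) comes to about 20°; it is about 15° in the form it leaves and about 55° in the form it reaches. A turn about C4-C7 comes with the motion. The torsion angle N6-C4-C7-S8 reads 26° at the saddle point, against about 5° in the form it leaves and about 105° in the form it reaches. The measure is gas-phase electronic energy, from the starting minimum. The passage has a 17.0 kcal/mol barrier. The path started from one initial conformer. The step ends 2.3 kcal/mol above its start. The profile also holds a barrier of 14.7 kcal/mol for the way back. Only one of the two paths over the top was calculated.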